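What happens, bond by bond, when this alcohol and this imine react?

Let us start at the reactant end of the path, with nothing but the structures as drawn. The whole reaction is `[H]/[N:9]=[CH:5]\C.C=[C:2](C)[CH:1](C)[OH:6]>>C[CH:1]=[O:6].C=[C:2](C)[CH:5](C)[NH2:9]`.

On one side stands the imine `[H]/[N:9]=[CH:5]\C`. Its N9 carries one hydrogen and is double-bonded to C5, and C5 carries a methyl group. The other partner is the alcohol `C=[C:2](C)[CH:1](C)[OH:6]`. There C1 carries a methyl group and the hydroxyl group O6-H6, and it is joined to C2, which carries another methyl group and a methylene end.

Now compare the two sides of the arrow. On the right, C1 and O6 belong to `C[CH:1]=[O:6]`. C2 has kept its methyl group and its methylene end, and it is bonded to C5 in `C=[C:2](C)[CH:5](C)[NH2:9]`, where N9 holds the former H6. Reading the changes off, two bonds form, C2-C5 and H6-N9. Two bonds break, C1-C2 and O6-H6. C1-O6 rises to a double bond, and C5-N9 drops to a single bond. So H6 passes from O6 to N9, and C2 passes from C1 to C5. At the transition state the reacting atoms C1, C2, C5, N9, H6 and O6 form a ring of six atoms.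

That leaves three things open. Where on the path does the transition state lie? How high is it? And do the bonds change together or one after the other?

To follow the path, we need two conventions. Energies are given in electronic energy at B3LYP-D3(BJ)/def2-SVP in the gas phase, unless something else is named, and a barrier is counted from the complex of the two partners. Bond orders are Wiberg bond orders in the IAO basis and charges are IAO charges.

Take a point on the climb and look at the four bonds that form or break: at 24% of the stretch of the path in which the bonds change the electronic energy at B3LYP-D3(BJ)/def2-SVP in the gas phase is 33.0 kcal/mol above the complex of the two partners, with C2-C5 at 2.24 Å (bond order 0.13), H6-N9 at 1.49 Å (0.23), C1-C2 at 1.70 Å (0.87), O6-H6 at 1.00 Å (0.65).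

Next, look at the top of the climb. The transition state lies at 47% of the stretch of the path in which the bonds change, and judged by how far the bond changes have come, the transition state is central.

How high is that saddle point? The calculation finds a barrier in electronic energy above the complex of the two partners at B3LYP-D3(BJ)/def2-SVP in the gas phase that comes to 52.1 kcal/mol. Beside it stands a barrier in electronic energy above the complex of the two partners at ωB97M-V/def2-TZVP//B3LYP-D3(BJ)/def2-SVP in the gas phase that comes to 59.5 kcal/mol.

Now for the third question. Take the bond that H6 makes to N9 and the bond between C1 and C2, one from each of the two transfers we read off the structures. H6-N9 is half changed at 36% of the stretch of the path in which the bonds change, and C1-C2 is half changed at 52% of that stretch. Along the path the bonds change in one stage. As for the sequence, along the path C1-C2 lags behind H6-N9.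

On the other side of the saddle point, the same four bonds are there to read: at 76% of the stretch of the path in which the bonds change the electronic energy at B3LYP-D3(BJ)/def2-SVP in the gas phase is 34.0 kcal/mol above the complex of the two partners, with C2-C5 at 1.76 Å (bond order 0.81), H6-N9 at 1.02 Å (0.82), C1-C2 at 2.18 Å (0.18), O6-H6 at 1.69 Å (0.09). The point at 76% of that stretch is not the path's end: its energy stands 35.7 kcal/mol above the minimum at the product end of the path. The step has a reaction energy in electronic energy between the minima at the two ends of the path at B3LYP-D3(BJ)/def2-SVP in the gas phase that comes to -1.7 kcal/mol.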